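`CC(C)[C:4]#[N+:1][O-:2].CS[C:7]#[C:3]C`

One position changes in this series: the group on C7, a carbon of the carbon-carbon triple bond. Four groups are tried there: methylthio, hydroxymethyl, bromo and ethyl. As someone who would have to make these rings, I start with the drawing. The methylthio member is `CC(C)[C:4]#[N+:1][O-:2].CS[C:7]#[C:3]C>>CS[c:7]1[o:2][n:1][c:4](C(C)C)[c:3]1C`. The other three swap only the group on C7, and their partners are `CC#CCO`, `CC#CBr` and `CC#CCC`. All four share the other partner, `CC(C)[C:4]#[N+:1][O-:2]`, a chain of C4, positively charged N1 and negatively charged O2.

Reading the drawing, two bonds form, C4-C3 and O2-C7. The product is a five-membered ring of O2, N1, C4, C3 and C7. At the transition state the reacting atoms form a ring of five atoms in all four members. C3 carries a methyl group in every member.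

The varied group sits directly on a reacting atom, C7, the carbon that takes up O2. Sorted by the atom attached to C7, the members fall into three sets: hydroxymethyl and ethyl through a carbon, methylthio through sulfur, bromo through bromine. Two bonds away from C7, hydroxymethyl has an oxygen and ethyl a carbon. Does a change at that one atom alter the height of the climb? And what else moves from member to member?

Energies come next. The setting, unless another is named: electronic energy, ωB97M-V/def2-TZVP//B3LYP-D3(BJ)/def2-SVP, the gas phase, with a barrier measured from the separated molecules. The lowest barrier in electronic energy above the separated molecules at ωB97M-V/def2-TZVP//B3LYP-D3(BJ)/def2-SVP in the gas phase in the series is 13.7 kcal/mol, for the hydroxymethyl member. On the sulfur side, the calculation shows a barrier of 17.3 kcal/mol in electronic energy above the separated molecules at ωB97M-V/def2-TZVP//B3LYP-D3(BJ)/def2-SVP in the gas phase for the methylthio member. Setting the remaining pair side by side, the barrier in electronic energy above the separated molecules at ωB97M-V/def2-TZVP//B3LYP-D3(BJ)/def2-SVP in the gas phase for the ethyl member, 16.9 kcal/mol, is lower than that for the bromo member, 18.0 kcal/mol. The four members then span a range of 4.3 kcal/mol between the lowest and the highest value of the barrier in electronic energy above the separated molecules at ωB97M-V/def2-TZVP//B3LYP-D3(BJ)/def2-SVP in the gas phase in the series.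

What is the energy change from the separate starting molecules to the finished ring? The calculation gives a reaction energy for the bromo member of -85.0 kcal/mol in electronic energy between the separate, relaxed molecules of the two sides at ωB97M-V/def2-TZVP//B3LYP-D3(BJ)/def2-SVP in the gas phase. Next stands a reaction energy for the ethyl member of -82.6 kcal/mol in electronic energy between the separate, relaxed molecules of the two sides at ωB97M-V/def2-TZVP//B3LYP-D3(BJ)/def2-SVP in the gas phase. Then comes a reaction energy for the hydroxymethyl member of -82.3 kcal/mol in electronic energy between the separate, relaxed molecules of the two sides at ωB97M-V/def2-TZVP//B3LYP-D3(BJ)/def2-SVP in the gas phase. The fourth figure is a reaction energy for the methylthio member of -81.4 kcal/mol in electronic energy between the separate, relaxed molecules of the two sides at ωB97M-V/def2-TZVP//B3LYP-D3(BJ)/def2-SVP in the gas phase.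

Now the geometry at the top of the climb, starting with the gap between the two carbons that join. The optimised structures have a C4-C3 distance of 2.21 Å at the transition state of the hydroxymethyl member and a C4-C3 distance of 2.22 Å at the transition state of the methylthio member. The remaining two have a C4-C3 distance of 2.25 Å at the transition state of the ethyl member and a C4-C3 distance of 2.28 Å at the transition state of the bromo member.

How far have the two new bonds come at that point? By bond order is meant the Wiberg bond order in the IAO basis, at B3LYP-D3(BJ)/def2-SVP. The transition state is early in all four members. On average the two forming bonds stand at 20% of their change in bond order at the transition state of the hydroxymethyl member, and on average the two forming bonds stand at 18% of their change in bond order at the transition state of the methylthio member. On average the two forming bonds stand at 19% of their change in bond order at the transition state of the bromo member, and on average the two forming bonds stand at 19% of their change in bond order at the transition state of the ethyl member.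

Taking the bonds singly, C4-C3 stands at 23% of its change in bond order at the transition state of the hydroxymethyl member, and O2-C7 stands at 16% of its change in bond order. In the sulfur case, C4-C3 stands at 22% of its change in bond order at the transition state of the methylthio member, and O2-C7 stands at 14% of its change in bond order. For the remaining pair, at the transition state of the bromo member, C4-C3 and O2-C7 are about equally far along, and C4-C3 and O2-C7 are about equally far along at the transition state of the ethyl member.

How evenly do the two new bonds come in across the four members? In rising order of the synchronicity at the transition state: the methylthio member, 0.77, and the hydroxymethyl member, 0.82, about the same; the ethyl member, 0.88, and the bromo member, 0.91, about the same.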